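Let us put the step on the board: `c1c(O)ccc2c1sc(c2C(=O)c1ccc(cc1)OCCNC(=O)[C:5](=[CH2:9])C)-c1ccc(O)cc1.C[CH:2]C>>Oc1cc2c(c(C(=O)c3ccc(cc3)OCCNC([C:5]([CH2:9][CH:2](C)C)C)=O)c(s2)-c2ccc(cc2)O)cc1`. One bond has to be made, C9-C2, and nothing on the drawing has to break. C9-C5, drawn double, becomes a single bond. The change drawn is an attack of a carbon radical at the unsubstituted end of an alkene that bears a carbonyl group.

What sits on these atoms? C9 carries two hydrogens and is joined to C5. C5 carries a methyl group and the amide carbonyl. The rest of the substrate, with its ketone, its sulfur ring and two hydroxyl groups, is joined to the amide nitrogen through a two-carbon chain and an ether oxygen. C2 is the radical centre of the isopropyl radical, with two methyl groups and one hydrogen. In the drawn product the radical centre is C5, and C9 is a methylene group between C5 and C2.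

That leaves us with some open questions. How close are C9 and C2 at the saddle? How far has C9-C5 stretched there? How high is the barrier, and how do the two sides of the step compare in energy?

The calculation has the alkene with a C9-C5 distance of 1.33 Å at the reactant end. The saddle point shows C9-C2 of length 2.31 Å in the transition structure and C9-C5 at 1.36 Å at the saddle point. Against these we set C9-C2 at 1.55 Å at the path's product end and C9-C5 at 1.49 Å at the end of the path.

Now to the energies: the zero is the complex of the two partners, in gas-phase free energy (low modes after Grimme, 1 atm and 298 K). The source of the energies and geometries is OrbMol v2 (a neural network potential). For this addition we have a 9.0 kcal/mol barrier. The balance of the step is a -19.7 kcal/mol reaction energy between the minima at either end. One conformer and arrangement of the partners was followed, and a lower one is not ruled out. The potential approximates ωB97M-V with def2-TZVPD.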